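`CC(=O)O/[CH:9]=[CH:5]/[CH:8]=[CH2:4].C[C:7](c1ccco1)=[S:2]>>CC(=O)O[C@@H:9]1[CH:5]=[CH:8][CH2:4][S:2][C@@:7]1(C)c1ccco1`

`CO/[CH:9]=[CH:5]/[CH:8]=[CH2:4].C[C:7](c1ccco1)=[S:2]>>CO[C@H:9]1[CH:5]=[CH:8][CH2:4][S:2][C@:7]1(C)c1ccco1`

The two reactions drawn here belong to one class: read from left to right, each is a hetero-Diels-Alder reaction of a diene with a thiocarbonyl compound.

The single change between the two structures lies on the oxygen attached to C9: the acetoxy member carries an acetyl group there, the methoxy member a methyl group. The rest of the drawing is common to both. Each diene is an open chain of four carbons, C9, C5, C8 and C4, with the double bonds C9-C5 and C8-C4 joined through C5-C8. C4 is a terminal methylene carbon. The partner in both members is one thiocarbonyl compound, with a carbon-sulfur double bond between C7 and S2; C7 carries a methyl group and a furan ring. In both reactions two bonds form, C9-C7 and C4-S2. No atom departs and no sigma bond breaks. C7-S2, C9-C5 and C8-C4 each drop to a single bond, and C5-C8 rises to a double bond. The varied group stands directly on C9, a reacting atom and one end of the new bond C9-C7. Each product is a ring of six atoms, C9, C5, C8, C4, S2 and C7, with sulfur as its one heteroatom. In this ring, C9 holds the acetoxy or methoxy group and stands next to C7, and each product is drawn with one configuration at these two stereocentres.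

The barriers are given in electronic energy, all of them at B3LYP-D3(BJ)/def2-SVP; a gap is called only where it is larger than 1.0 kcal/mol; both media use one set of geometries, optimised in the gas phase; for either member a barrier is the height above the separated molecules. The members are compared by their exo transition states, and the endo ones are left out.

In the gas phase one finds a barrier of 4.0 kcal/mol for the acetoxy member and of 7.2 kcal/mol for the methoxy member, a gap of 3.2 kcal/mol with the acetoxy member as the lower.

The acetoxy member comes to a barrier of 5.1 kcal/mol in a conductor-like polarizable continuum model of toluene, the methoxy member to one of 8.0 kcal/mol; the acetoxy member's is the lower by 2.9 kcal/mol.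

The barriers move by +1.1 kcal/mol for the acetoxy member and by +0.8 kcal/mol for the methoxy member between the gas phase and the conductor-like model of toluene; the gap between the two, counted as the methoxy member's barrier less the acetoxy member's, changes from +3.2 kcal/mol to +2.9 kcal/mol, by 0.3 kcal/mol.

Across 80 counted pairs of 107 reactions in this class, the same change of medium moves a barrier by 0.4 kcal/mol in the median and a pair's gap by 0.2 kcal/mol, sizes without sign; eight of ten gaps move by 0.4 kcal/mol or less; 57 of the pairs have a gap that is called in the gas phase: in the conductor-like model of toluene the order is kept in 57 of these, turned round in none and too close to call in none; the class's count takes in this pair too.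

Turning to a further pair of the class, take the gap in the gas phase as the estimate of the gap in the conductor-like model of toluene, usually to within 0.4 kcal/mol; a barrier by itself moves by 0.4 kcal/mol in the median, at least twice as far as a gap (0.2 kcal/mol); how true the continuum model is lies outside these numbers.

Worked on this pair: a move of 0.3 kcal/mol, within the allowance of 0.4 kcal/mol; the acetoxy member has the lower barrier in the gas phase and in the conductor-like model of toluene alike: the order holds.

How often such an estimate holds was counted on some computed cases of the class; for further cases it may hold less often.

The gas-phase barriers are better taken from ωB97M-V/def2-TZVP, which on the same geometries gives 11.5 kcal/mol for the acetoxy member and 13.5 kcal/mol for the methoxy member.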